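What can be trusted before any number is read? The drawing alone, and the drawing has plenty to say. The diazo compound is `CC[CH:9]=[N+:6]=[N-:7]`, and the alkyne is `c1coc([C:4]#[CH:3])n1`. In the diazo compound, C9 carries an ethyl group and one hydrogen and is bonded to N6, and N6 is bonded to the terminal atom N7. N6 bears the positive formal charge and N7 the negative one. In the alkyne, a triple bond joins C3, which bears only a hydrogen, to C4, which bears the oxazole ring. That ring has five atoms, among them one oxygen and one nitrogen, and C4 is attached to the ring carbon between these two.

So the chain has two ends, C9 and N7, and the alkyne has two different carbons. Each end can meet either carbon, and there lies the fork. On the substituted carbon at carbon path, drawn as `CC[CH:9]=[N+:6]=[N-:7].c1coc([C:4]#[CH:3])n1>>CC[C@@H:9]1[N:6]=[N:7][CH:3]=[C:4]1c1ncco1`, C9-C4 and N7-C3 are the two new bonds, and the oxazole ring ends up on the ring carbon bonded to C9. On the substituted carbon at nitrogen path, drawn as `CC[CH:9]=[N+:6]=[N-:7].c1coc([C:4]#[CH:3])n1>>CC[C@@H:9]1[N:6]=[N:7][C:4](c2ncco2)=[CH:3]1`, C9-C3 and N7-C4 are the two new bonds, and the oxazole ring ends up on the ring carbon bonded to N7. Either way a five-membered ring closes, C9-N6 drops to a single bond, and the triple bond of the alkyne becomes a double bond.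

The drawing stops there, and several questions stay open. How near are the reacting atoms at each transition state? How far has each new bond come? How high is each barrier, and which path has the lower one? And how do the two products compare?

Begin with the geometry. In both transition states the reacting atoms form a ring of five atoms. What are the distances on the path drawn above? The optimised structure shows 2.28 Å for C9-C4 and 2.35 Å for N7-C3 at the transition state of the substituted carbon at carbon path.

A distance is still an indirect measure of bonding, and a sceptic wants the bond orders as well. The bond orders are of Wiberg's kind, in the IAO basis, at B3LYP-D3(BJ)/def2-SVP. Measured in this way, C9-C4 has covered 27% of the way to its product bond order at the transition state of the substituted carbon at carbon path, and N7-C3 has covered 21% of the way to its product bond order.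

Does the rival path look the same? The rival structure shows 2.16 Å for C9-C3 and 2.54 Å for N7-C4 at the transition state of the substituted carbon at nitrogen path. Its bond orders need the same check: C9-C3 has covered 32% of the way to its product bond order, and N7-C4 has covered 16% of the way to its product bond order.

Distances and bond orders give no height, and the height is what has to be known next. Barriers are counted from the separated molecules; unless something else is named they are given in electronic energy, in the gas phase, at ωB97M-V/def2-TZVP//B3LYP-D3(BJ)/def2-SVP. Set side by side, going from the substituted carbon at nitrogen path to the substituted carbon at carbon path lowers the barrier in electronic energy above the separated molecules at ωB97M-V/def2-TZVP//B3LYP-D3(BJ)/def2-SVP in the gas phase by 2.5 kcal/mol, from 10.9 kcal/mol to 8.4 kcal/mol. On these barriers, the substituted carbon at carbon path is favoured over the substituted carbon at nitrogen path, of the paths computed.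

What sets the two transition states apart? Start with their place along the reaction: the transition state is early in both paths. Then take the two new bonds of the rival path, and ask which of them has come further. Here the calculation is plain: at the transition state of the substituted carbon at nitrogen path, N7-C4 is less advanced than C9-C3.

The two ring products still have to be compared, and the reaction energy in electronic energy between the separate, relaxed molecules of the two sides at ωB97M-V/def2-TZVP//B3LYP-D3(BJ)/def2-SVP in the gas phase on the substituted carbon at carbon path, -64.9 kcal/mol, is lower than that on the substituted carbon at nitrogen path, -62.1 kcal/mol.

A further check remains. Does the order of the barriers change at the level used for the geometries? The barrier in electronic energy above the separated molecules at B3LYP-D3(BJ)/def2-SVP in the gas phase on the substituted carbon at nitrogen path, 7.3 kcal/mol, is higher than that on the substituted carbon at carbon path, 4.9 kcal/mol.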